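Notes to self on this one. As drawn: `C[CH2:8][N:9]1[CH:7](C(=O)O)[CH:5]1C>>C[CH2:8][CH:5](C)/[N:9]=[CH:7]/C(=O)O`.

On the left, N9, C7 and C5 make a three-membered ring. C7 carries the carboxylic acid group, C5 carries a methyl group, and N9 carries the ethyl group through its methylene carbon C8. On the right the chain is open: C5 holds C8, the methyl group and N9, while N9 is doubly bonded to C7, which keeps the acid group. Bonds to track: C5-C8 forms, C5-C7 breaks, C8-N9 breaks, and C7-N9 rises to a double bond. So the ethyl group moves from N9 to C5 as the ring opens.

The forecaster argued that the acid group on C7 would take up developing negative character there. It reasoned that the methyl group on C5 would help with positive character at that carbon. The forecaster reasoned that density would flow toward C7 and N9 as C5-C7 stretched. It thought that C5 would then draw the ethyl group across with its bonding electrons. The forecaster concluded that C5-C7 would give way first, and that C8 would commit to C5 only afterwards. The forecaster pictured a ring-opening phase and then a migration phase, in two stages through one transition state. That transition state should sit midway between the two ends. The forecaster argued that a carbon-carbon bond and a carbon-nitrogen bond would both be breaking, with only weak compensation at the saddle point. The barrier was expected to come from that cost.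

Conventions for these notes: energies are given in electronic energy at B3LYP-D3(BJ)/def2-SVP in the gas phase, unless something else is named, and a barrier is counted from the minimum at the reactant end of the path. By bond order is meant the Wiberg bond order in the IAO basis.

Take the bonds around C5 and C8: 26% into the stretch of the path in which the bonds change, the electronic energy at B3LYP-D3(BJ)/def2-SVP in the gas phase stands at 89.5 kcal/mol above the minimum at the reactant end of the path; C5-C8 is 1.89 Å long (bond order 0.50), C5-C7 is 1.50 Å long (0.88), C8-N9 is 1.93 Å long (0.41). Where does the transition state lie? The transition state lies at 27% of the stretch of the path in which the bonds change. The blind forecast that the transition state would be central does not hold: judged by how far the bond changes have come, the transition state is early. Compare the bonds there: C5-C8 is further along than C5-C7 at the transition state, and at the transition state, C5-C7 is less advanced than C8-N9.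

Do the bonds change together or one after the other? Along the path C5-C7 lags behind C5-C8. So the blind forecast that C8 would commit to C5 only after C5-C7 gave way does not hold. On the sequence of the two breaking bonds, the blind forecast that C5-C7 would change before C8-N9 along the path does not hold: along the path C5-C7 lags behind C8-N9. C5-C7 reaches half of its change at 72% of the stretch of the path in which the bonds change. As for the shape of the path, the blind forecast that the path would run in two stages holds: the path runs in two stages through a single transition state, with no minimum between them.

How high is the climb? The calculation gives a barrier of 85.2 kcal/mol in electronic energy above the minimum at the reactant end of the path at ωB97M-V/def2-TZVP//B3LYP-D3(BJ)/def2-SVP in the gas phase. Beside it stands a barrier of 89.5 kcal/mol in electronic energy above the minimum at the reactant end of the path at B3LYP-D3(BJ)/def2-SVP in the gas phase. The blind forecast of 52.0 kcal/mol for the barrier in electronic energy above the minimum at the reactant end of the path at B3LYP-D3(BJ)/def2-SVP in the gas phase came out 37.5 kcal/mol too low.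

On the other side of the transition state, look at C5-C7 and C8-N9: 98% into the stretch of the path in which the bonds change, the electronic energy at B3LYP-D3(BJ)/def2-SVP in the gas phase stands at 55.7 kcal/mol above the minimum at the reactant end of the path; C5-C8 is 1.52 Å long (bond order 0.98), C5-C7 is 2.00 Å long (0.15), C8-N9 is 2.38 Å long (0.03). At 98% of that stretch the path is not yet at its end: the energy there lies 67.6 kcal/mol above the minimum at the product end of the path. The whole step comes with a reaction energy of -11.9 kcal/mol in electronic energy between the minima at the two ends of the path at B3LYP-D3(BJ)/def2-SVP in the gas phase.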